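The question: for the step `N=[C:1]=[C:7](O)[CH:9]=[CH2:3].O=[CH:4]O>>[H]/N=[C:1]([C:4](=O)O)/[C:7](O)=[CH:9]\[CH3:3]`, how high is the barrier at each of four levels of theory, and how far does each level stand from the level of the geometries?

The bonds to be made are C3-H4 and C4-C1, and the bond to be broken is C4-H4. H4 goes from C4 of `O=[CH:4]O` to C3, the methylene end of `[CH2:3]=[CH:9][C:7](O)=[C:1]=N`, and C4 goes to C1, the carbon bonded to nitrogen. In the same step C7-C1 drops to a single bond, C7-C9 rises to a double bond and C3-C9 drops to a single bond. Drawn in `[H]/N=[C:1]([C:4](=O)O)/[C:7](O)=[CH:9]\[CH3:3]`, C4 keeps both of its oxygens as a carboxylic acid group on C1, C7 keeps its hydroxyl group, and C3 ends as a methyl group. At the saddle point the reacting atoms C3, H4, C4, C1, C7 and C9 form a ring of six atoms.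

The saddle point and the minima on both sides were optimised at B3LYP-D3(BJ)/def2-SVP in gas phase, and every other level is a single point on those geometries. Three questions are open. How high is the barrier at the geometry's own level? What do the other levels give for this saddle point? How large is each shift?

The level is B3LYP-D3(BJ)/def2-SVP in the gas phase and the energies are given in electronic energy, unless something else is named; a barrier is counted from the separated molecules. The step itself has a 25.5 kcal/mol barrier in electronic energy above the separated molecules at B3LYP-D3(BJ)/def2-SVP in the gas phase. The first single point yields a 31.7 kcal/mol barrier in electronic energy above the separated molecules at B3LYP/def2-SVP//B3LYP-D3(BJ)/def2-SVP in the gas phase. The second yields a 34.5 kcal/mol barrier in electronic energy above the separated molecules at M06-2X/def2-TZVP//B3LYP-D3(BJ)/def2-SVP in the gas phase. The third yields a 33.7 kcal/mol barrier in electronic energy above the separated molecules at ωB97M-V/def2-TZVP//B3LYP-D3(BJ)/def2-SVP in the gas phase.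

Now the shifts, in the same order, beginning with the dispersion term: at B3LYP-D3(BJ)/def2-SVP, in electronic energy, the D3(BJ) dispersion term lowers the barrier, counted from the separated molecules, by 6.2 kcal/mol. For the second single point, set against B3LYP-D3(BJ)/def2-SVP, M06-2X/def2-TZVP//B3LYP-D3(BJ)/def2-SVP raises the barrier, counted from the separated molecules, by 8.9 kcal/mol, both in electronic energy in the gas phase. For the third, set against B3LYP-D3(BJ)/def2-SVP, ωB97M-V/def2-TZVP//B3LYP-D3(BJ)/def2-SVP raises the barrier, counted from the separated molecules, by 8.2 kcal/mol, both in electronic energy in the gas phase.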